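Let me look at the drawing. The reaction is `N#CC[N:4]=[N+:2]=[N-:8].O=[N+]([O-])c1cccc([C:7]#[CH:5])c1>>N#CC[n:4]1[n:2][n:8][c:7](-c2cccc([N+](=O)[O-])c2)[cH:5]1`. I read the azide end by end. N4 carries a methylene group, and that methylene group carries a cyano group. N8 is the nitrogen at the other end of the azide, and N2 is the one between them. Now the alkyne. C7 carries a benzene ring, and that ring has a nitro group in the meta position. C5 carries a hydrogen.

Now the bonds. N4-C5 forms. N8-C7 forms. The product has a five-membered ring made of N4, N2, N8, C7 and C5. In that ring, N4 keeps the methylene group, C7 keeps the benzene ring and C5 keeps its hydrogen.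

As drawn, from left to right, this step is a 1,3-dipolar cycloaddition of an azide to an alkyne.

Two questions are open for me. How high is the barrier? How much does that number differ from level to level?

I take the saddle point and the minima on both sides as optimised at B3LYP-D3(BJ)/def2-SVP. Every other level is a single point on those geometries. The level is B3LYP-D3(BJ)/def2-SVP in the gas phase, the energies are given in electronic energy and a barrier is counted from the separated molecules, unless something else is named.

I take the shifts one level at a time. What does PBE0-D3(BJ)/def2-SVP do to the barrier? Set against B3LYP-D3(BJ)/def2-SVP, PBE0-D3(BJ)/def2-SVP//B3LYP-D3(BJ)/def2-SVP moves the barrier, counted from the separated molecules, by 0.1 kcal/mol: the two values count as about the same; both barriers are in electronic energy in the gas phase. I turn to ωB97X-D/6-311+G(d,p) now. Set against B3LYP-D3(BJ)/def2-SVP, ωB97X-D/6-311+G(d,p)//B3LYP-D3(BJ)/def2-SVP raises the barrier, counted from the separated molecules, by 5.4 kcal/mol; both barriers are in electronic energy in the gas phase.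

Those were shifts. Now I want the heights themselves, level by level. With the saddle point and the minima on both sides kept as optimised at B3LYP-D3(BJ)/def2-SVP, the barrier in electronic energy above the separated molecules in the gas phase comes to 13.8 kcal/mol at B3LYP-D3(BJ)/def2-SVP, 12.8 kcal/mol at B3LYP-D3(BJ)/6-31G(d), 13.7 kcal/mol at PBE0-D3(BJ)/def2-SVP and 19.2 kcal/mol at ωB97X-D/6-311+G(d,p).

One question remains. What energy separates the two reactants from the product at each level? The calculation finds a -75.6 kcal/mol reaction energy at B3LYP-D3(BJ)/def2-SVP in the gas phase, in electronic energy, between the separate, relaxed molecules of the two sides. Next I note a -76.3 kcal/mol reaction energy at B3LYP-D3(BJ)/6-31G(d)//B3LYP-D3(BJ)/def2-SVP in the gas phase, in electronic energy, between the separate, relaxed molecules of the two sides. Then comes a -85.1 kcal/mol reaction energy at PBE0-D3(BJ)/def2-SVP//B3LYP-D3(BJ)/def2-SVP in the gas phase, in electronic energy, between the separate, relaxed molecules of the two sides. My final entry is a -75.9 kcal/mol reaction energy at ωB97X-D/6-311+G(d,p)//B3LYP-D3(BJ)/def2-SVP in the gas phase, in electronic energy, between the separate, relaxed molecules of the two sides.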